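`C[CH2:6][S:1][S@:3](C1CC1)=[O:9]`

What does replacing the cyclopropyl group on S3 by a cyano group do to the barrier of this elimination, and what differs at its transition state?

In `C[CH2:6][S:1][S@:3](C1CC1)=[O:9]` the atom C6 carries H6 and a methyl group and is bonded to S1, S1 is bonded to S3, and S3 bears O9 and the cyclopropyl group. In `C[CH2:6][S:1][S@@:3](C#N)=[O:9]` the chain is the same, and S3 bears O9 and the cyano group. Comparing the two sides of the drawn reaction, H6-O9 forms, H6-C6 breaks and S1-S3 breaks. C6-S1 gains double-bond character and S3-O9 drops to a single bond. The products are `C[CH:6]=[S:1]` in both members, beside `[OH:9][S:3]C1CC1` for the cyclopropyl member and `N#C[S:3][OH:9]` for the cyano member. At the transition state the reacting atoms form a ring of five atoms: H6, C6, S1, S3 and O9. The change sits on S3, an atom that loses a bond, and S3 is also bonded to O9, the atom that takes up H6.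

From the structures the forecaster reasoned that the cyano group would polarize S1-S3 and weaken it. It expected the cyano group to stabilise the departing fragment on S3 as well. The forecaster thought that a less basic O9 would weigh against this, but it judged the cleavage of S1-S3 to be the more demanding part. The forecaster argued that a less uphill overall step should bring the cyano member a lower barrier. The cyclopropyl group was thought to strengthen S1-S3 and to leave its transition state higher. The forecaster concluded that the cyano member would have the lower barrier, and it also guessed a size for the gap.

Unless something else is named, an energy here is an electronic energy at ωB97M-V/def2-TZVP on geometries from B3LYP-D3(BJ)/def2-SVP in the gas phase and a barrier is counted from the reactant at its lowest located minimum. As to which member, the blind forecast that the cyano member would have the lower barrier holds: the barrier in electronic energy above the reactant at its lowest located minimum at ωB97M-V/def2-TZVP//B3LYP-D3(BJ)/def2-SVP in the gas phase for the cyclopropyl member, 31.4 kcal/mol, is higher than that for the cyano member, 27.6 kcal/mol. The blind forecast of 3.0 kcal/mol for the gap by which the cyano member would lie below the other, both barriers taken in electronic energy above the reactant at its lowest located minimum at ωB97M-V/def2-TZVP//B3LYP-D3(BJ)/def2-SVP in the gas phase, came out 0.8 kcal/mol too small, which counts as a hit. From one member to the other, the barrier in electronic energy above the reactant at its lowest located minimum at ωB97M-V/def2-TZVP//B3LYP-D3(BJ)/def2-SVP in the gas phase of the cyano member lies 3.8 kcal/mol below that of the cyclopropyl member. The geometry optimisation carries energies of its own: the barrier in electronic energy above the reactant at its lowest located minimum at B3LYP-D3(BJ)/def2-SVP in the gas phase for the cyano member, 15.1 kcal/mol, is lower than that for the cyclopropyl member, 18.7 kcal/mol.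

Now the two transition states, bond by bond. For the progress of each bond, the bond orders are of Wiberg's kind, in the IAO basis, at B3LYP-D3(BJ)/def2-SVP. The group stands on S3. The bond to ask about next is S1-S3, the one at the changed atom. There, and in the overall measures, the two members are about the same in the S1-S3 distance, the mean share of their change in bond order that the three forming and breaking bonds have made and the synchronicity, all at the transition state. H6 moves between two atoms. On the oxygen side of the transfer, H6-O9 at the transition state of the cyclopropyl member, 1.20 Å, is shorter than that bond at the transition state of the cyano member, 1.28 Å. On the carbon side, H6-C6 at the transition state of the cyclopropyl member, 1.40 Å, is longer than that bond at the transition state of the cyano member, 1.32 Å. Within the cyclopropyl member, at the transition state of the cyclopropyl member, H6-C6 and H6-O9 are about equally far along. Within the cyano member, at the transition state of the cyano member, H6-O9, H6-C6 and S1-S3 are about equally far along. On the path as a whole, the transition state is central in both members. The step ends with the two separated products: the reaction energy in electronic energy between the separate, relaxed molecules of the two sides at ωB97M-V/def2-TZVP//B3LYP-D3(BJ)/def2-SVP in the gas phase for the cyano member, 11.5 kcal/mol, is lower than that for the cyclopropyl member, 21.8 kcal/mol.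

Does the H6-C6 distance at the transition state go along with the barrier in this pair?

In this pair the lower barrier in electronic energy above the reactant at its lowest located minimum at ωB97M-V/def2-TZVP//B3LYP-D3(BJ)/def2-SVP in the gas phase goes with the shorter H6-C6 distance at the transition state.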